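`[RhH:1]<-1(<-[CH:4]([C@@H]2OC(=N[C@H]2SC(=O)C)c2ccc(-c3ccccc3)cc2)=[CH2:5]1)(<-[C-]#[O+])(<-[C-:3]#[O+])<-[P](C1CCCCC1)(C1CCCCC1)C1CCCCC1`

Beside Rh1 sit the hydride H1 and the alkene carbons C4 and C5, and C4 carries an oxazoline ring with a biphenyl group and a thioacetate group. The step runs as follows: `[RhH:1]<-1(<-[CH:4]([C@@H]2OC(=N[C@H]2SC(=O)C)c2ccc(-c3ccccc3)cc2)=[CH2:5]1)(<-[C-]#[O+])(<-[C-:3]#[O+])<-[P](C1CCCCC1)(C1CCCCC1)C1CCCCC1>>[Rh:1]([C@@H:4]([CH3:5])[C@@H]1OC(c2ccc(-c3ccccc3)cc2)=N[C@H]1SC(C)=O)(<-[P](C1CCCCC1)(C1CCCCC1)C1CCCCC1)(<-[C-:3]#[O+])<-[C-]#[O+]`. The drawing shows an insertion of an alkene into a rhodium-hydrogen bond that gives the branched alkyl. As drawn, C5-H1 forms, and Rh1-H1 and Rh1-C5 break. The origin of both energies and geometries is a neural network potential named OrbMol v2. In the starting complex Rh1 carries tricyclohexylphosphine and two carbon monoxide ligands. One arrangement of the ligands was computed.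

The forecaster, given the drawing, the kind of step and a note on the starting form, and no number, took the metal for a crowded, saturated centre whose back-donation was shared among the alkene and the carbonyls, leaving the alkene only moderately held. It reasoned that the strongly donating phosphine pushed electron density onto the metal and made H1 fairly hydridic. The alkene, it judged, had to turn until it lay parallel to Rh1-H1, giving up some back-bonding, and this turn together with the hydride shift made up most of the barrier. It then pictured H1 moving to the terminal carbon C5 while the metal slid onto C4, pressing the oxazoline ring against the cyclohexyl groups, and it charged this branched route a little more than a linear insertion. For the product it saw a formally unsaturated secondary alkyl, perhaps with weak agostic help, and it judged the trade of a metal-hydrogen bond and the alkene hold for a carbon-hydrogen bond and a hindered metal-carbon bond slightly uphill. The saddle, it thought, resembled a late hydride transfer with agostic character, with Rh1-H1 stretched only a little and C5-H1 already well advanced.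

OrbMol v2 approximates ωB97M-V/def2-TZVPD; a small network trained at this level on like steps corrected the electronic energies. At the start the alkene lies across the line from Rh1 to H1, so its turn is part of the climb. The measure is gas-phase electronic energy, from the starting form. The computation returns a climb of 15.5 kcal/mol to the saddle point. A single initial conformer lies behind the barrier. The guess for the barrier, 14.0 kcal/mol, was 1.5 kcal/mol too low. The second minimum sits 7.0 kcal/mol below the first. The guess of 5.0 kcal/mol for end minus start turned out 12.0 kcal/mol too high.

The geometry carries the remaining verdicts. Rh1-H1 moves from 1.55 Å in the starting form to 1.62 Å at the top of the barrier. The guess for Rh1-H1 at the saddle point, 1.66 Å, turned out 0.04 Å too long. C5-H1 goes from 1.51 Å at the top of the barrier to 1.09 Å in the final form. The guess for C5-H1 in the transition structure, 1.70 Å, proved 0.19 Å too long. The other distances and angles place the metal, the alkene and H1 within the step. Rh1-C5 is 2.30 Å at the top of the barrier. At the top of the barrier Rh1-C4 is 2.27 Å. C4-C5 is 1.40 Å in the starting form, 1.42 Å at the top of the barrier and 1.53 Å in the final form. The angle C4-Rh1-H1 is 76° at the top of the barrier. The angle Rh1-H1-C5 is 94° at the top of the barrier. In the starting form Rh1-C3 is 1.93 Å, at the top of the barrier 1.91 Å. The electronic energies hold no zero-point energy, while a hydrogen moves in this step.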